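What does this step do to its atoms, and what sits around them on each side?

Start from the drawing, where the groups at the reacting atoms can be read: `CS[C:1](=[S:2])[O:4][c:7]1ccccc1C(=O)C(F)(F)F>>CS[C:1]([S:2][c:7]1ccccc1C(=O)C(F)(F)F)=[O:4]`. The step drawn here, read from left to right, is a 1,3 shift of an aryl group from oxygen to sulfur in O-aryl thiono compounds.

On the left, C1 has three partners: a methylsulfanyl group, S2 through a double bond, and O4 through a single bond. This molecule is a dithiocarbonate with its aryl group on oxygen: O4 links C1 to C7, a carbon of a benzene ring. The ring carbon next to C7 bears a trifluoroacetyl group, a ketone carbonyl with a trifluoromethyl group on its far side. The other four ring carbons carry hydrogen. C7 itself bears no hydrogen; its partners on the left are two ring carbons and O4.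

The molecule on the right is also a dithiocarbonate, now with its aryl group on sulfur: S2 links C1 to C7, and C1 has O4 as its carbonyl oxygen. Compare the two heteroatoms. On the left, S2 is bonded to C1 alone, and O4 to both C1 and C7. On the right, O4 is bonded to C1 alone, and S2 to both C1 and C7.

C7-S2 is the new bond, and C7-O4 breaks. O4-C1 rises to a double bond, and C1-S2 drops to a single bond.

Reaction energies are differences between the reactant and the product, each at its lowest located minimum; electronic energies in the gas phase are used throughout; both levels are run on one set of geometries, from B3LYP-D3(BJ)/def2-SVP. At B3LYP-D3(BJ)/def2-SVP this step's reaction energy is -11.9 kcal/mol; at ωB97M-V/def2-TZVP it is -14.0 kcal/mol, a shift of -2.1 kcal/mol. Among the 253 steps counted for this class, the median shift is -1.4 kcal/mol and eight of ten fall between -1.9 kcal/mol and -1.0 kcal/mol; among those counted, this step lies under that span. For a further step of this class, the estimate of the reaction energy at ωB97M-V/def2-TZVP is the value at B3LYP-D3(BJ)/def2-SVP less 1.4 kcal/mol; 0.5 kcal/mol is the margin, that span's farthest reach from its median; the margin tells how well the one level can stand in for the other in this class, not how accurate either is. Worked on this step, -11.9 kcal/mol less 1.4 kcal/mol makes -13.3 kcal/mol; the calculation at ωB97M-V/def2-TZVP has -14.0 kcal/mol; the difference, 0.7 kcal/mol, is outside the margin; without the median shift the two values lie 2.1 kcal/mol apart.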